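Notes to self, starting from what sits on the reacting atoms as drawn: `C[N:5]=[C:6]=[N:9]c1ccoc1.C[C:4](=[O:3])[OH:1]>>C/[N:5]=[C:6](/[NH:9]c1ccoc1)[O:3][C:4](C)=[O:1]`.

The carbodiimide is `C[N:5]=[C:6]=[N:9]c1ccoc1`, a chain N5, C6, N9 held by two double bonds, with C6 in the middle. C6 carries nothing but those two nitrogens. N5 carries a methyl group. N9 carries a furan ring, bonded through a ring carbon. That ring has five atoms: four carbons and one oxygen. Between the oxygen and the attachment carbon stands one ring carbon on the short way round. So the two nitrogen ends differ as drawn: methyl on one side, ring on the other.

The acid is `C[C:4](=[O:3])[OH:1]`. C4 carries a methyl group, a double bond to O3 and a single bond to O1, and O1 carries H1. Both oxygens on C4 take part, so keep their labels straight.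

As drawn, from left to right, this step is an addition of a carboxylic acid to a carbodiimide over a ring of six, giving the O-acylisourea.

Now the account, bond by bond. Two bonds form, N9-H1 and C6-O3, and one breaks, O1-H1. H1 therefore moves from O1 to N9, the nitrogen with the ring on it. Note which oxygen does what: O3, the carbonyl oxygen of the acid, is the one that bonds to C6, and O1, the hydroxyl oxygen, is the one that gives up H1. Easy to mix up on a quick reading.

The rest of the drawing is bookkeeping around those three bonds. O3-C4 drops to a single bond and C4-O1 rises to a double bond, so the two oxygens trade roles across C4. N9-C6 drops to a single bond.

Now the substituents in the product. C6 bears N5, N9 and O3. N9 bears C6, the former H1 and the furan ring. N5 still bears its methyl group, and C4 still bears its own. The ring and both methyl groups come through the step with their bonds as they were. That completes the list of changes on going from the two partners to `C/[N:5]=[C:6](/[NH:9]c1ccoc1)[O:3][C:4](C)=[O:1]`.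

Counted from the complex of the two partners, the energies are electronic, at B3LYP-D3(BJ)/def2-SVP in the gas phase; how far a bond has come is measured by the share made of its change in Wiberg bond order from end to end of the path. This step's barrier is 15.9 kcal/mol and its reaction energy -5.1 kcal/mol. The saddle point in numbers: N9-H1 1.22 Å (bond order 0.49), C6-O3 2.02 Å (bond order 0.28) and O1-H1 1.26 Å (bond order 0.37). There the three forming and breaking bonds have come 46% of their way on the mean; in its class, 47 steps computed alike, the median is 48% and eight of ten lie between 43% and 51%: this step lies inside that span. Up to a reaction energy of -5.9 kcal/mol, their median, these steps make up the more downhill half, with saddle points at a median of 47%; the other half at 50%: in this class the bonds have come less far at the saddle points of the more downhill steps; this step is of the less downhill half. From class to class: of the 167 classes computed alike, the third whose median reaction energies are the most downhill (-107.9 kcal/mol to -35.0 kcal/mol) has its classes' saddle points at a median of 26%, the middle third 39%, the third at the uphill end (-7.8 kcal/mol to +38.4 kcal/mol) 51%; this step's class, at -5.9 kcal/mol, is of the last third; for related steps textbooks know this direction, the more downhill the earlier the saddle point, as the Hammond postulate. On a next step of this step's class allow for 5 points to either side of the class's median: eight of ten or more of its steps lie within that; less far the more downhill that next step is.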